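Look at the two rings on the board, `C[c:8]1[n:7][n:6](-c2c(F)c(F)c(F)c(F)c2F)[c:5](=O)[o:4]1` and `COC(=O)c1ccc(-[n:6]2[n:7][c:8](C)[o:4][c:5]2=O)cc1`. Each is a five-membered ring with a methyl group on one carbon and a carbonyl oxygen on the other. The methyl group sits on C8, the carbonyl oxygen on C5, and an aryl group on N6. Which bonds must go? C8-O4 breaks and N6-C5 breaks, and C5 leaves with O4 as carbon dioxide. What stays behind is `C[C:8]#[N+:7][N-:6]c1c(F)c(F)c(F)c(F)c1F` or `C[C:8]#[N+:7][N-:6]c1ccc(C(=O)OC)cc1`, with a formal negative charge on N6 and a formal positive charge on N7. And what differs between the two? Only the group on N6: pentafluorophenyl in the one, 4-(methoxycarbonyl)phenyl in the other. You see that this group stands directly on a reacting atom.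

What would you reason from the structures alone? The forecaster reasoned that the issue would be how well each aryl group stabilizes the negative charge developing on N6. The forecaster expected the five fluorines to stabilize that charge inductively in any orientation of the ring. The forecaster thought the two ortho fluorines would twist the aryl ring out of plane in the reactant. That twist should weaken conjugation in the closed form. The para ester would stabilize the reactant as well as the transition state. Part of its help to the barrier should cancel. The forecaster concluded that the pentafluorophenyl member would have the lower barrier, and it also guessed how wide the gap would be.

Energies are given in electronic energy at ωB97M-V/def2-TZVP//B3LYP-D3(BJ)/def2-SVP in the gas phase, unless something else is named, and a barrier is counted from the reactant at its lowest located minimum. The blind forecast that the pentafluorophenyl member would have the lower barrier holds: the barrier in electronic energy above the reactant at its lowest located minimum at ωB97M-V/def2-TZVP//B3LYP-D3(BJ)/def2-SVP in the gas phase for the 4-(methoxycarbonyl)phenyl member, 59.2 kcal/mol, is higher than that for the pentafluorophenyl member, 56.4 kcal/mol. Read as one number, the barrier in electronic energy above the reactant at its lowest located minimum at ωB97M-V/def2-TZVP//B3LYP-D3(BJ)/def2-SVP in the gas phase of the pentafluorophenyl member lies 2.8 kcal/mol below that of the 4-(methoxycarbonyl)phenyl member. The margin: the blind forecast of 2.0 kcal/mol for the gap by which the pentafluorophenyl member would lie below the other, both barriers taken in electronic energy above the reactant at its lowest located minimum at ωB97M-V/def2-TZVP//B3LYP-D3(BJ)/def2-SVP in the gas phase, came out 0.8 kcal/mol too small, which counts as a hit.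

Now go to the saddle points themselves. For what comes next, the bond orders are of Wiberg's kind, in the IAO basis, at B3LYP-D3(BJ)/def2-SVP. The varied group stands on N6. The bond to ask about is N6-C5, and then C8-O4. How far has each come in its member? C8-O4 is further along than N6-C5 at the transition state of the pentafluorophenyl member, and at the transition state of the 4-(methoxycarbonyl)phenyl member, N6-C5 is less advanced than C8-O4. Now set the two members side by side: the two members are about the same in the mean share of their change in bond order that the two breaking bonds have made, the share of its change in bond order that C8-O4 has made, the share of its change in bond order that N6-C5 has made and the synchronicity, all at the transition state. Where along the path do these saddle points sit? The transition state is late in both members. And where does the step end? The reaction energy in electronic energy between the separate, relaxed molecules of the two sides at ωB97M-V/def2-TZVP//B3LYP-D3(BJ)/def2-SVP in the gas phase for the 4-(methoxycarbonyl)phenyl member, 48.0 kcal/mol, is higher than that for the pentafluorophenyl member, 44.4 kcal/mol. One more comparison, for you to weigh beside the first: the barrier in electronic energy above the reactant at its lowest located minimum at B3LYP-D3(BJ)/def2-SVP in the gas phase for the pentafluorophenyl member, 50.9 kcal/mol, is lower than that for the 4-(methoxycarbonyl)phenyl member, 53.5 kcal/mol.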